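`C[N:3]1C[C:1]1(N)[CH:7]=[CH2:2].[H][H]`

Picture yourself with nothing but the drawn structures. On seeing them, the forecaster thought of a cyclic transfer that would hand one hydrogen atom to the end carbon of the vinyl group and the other to the ring nitrogen. The forecaster reasoned that the small nitrogen ring stores energy and that a part of it would be set free on the way up. It reasoned that the amino group on C1 would support the new double bond. It thought the methyl group on the nitrogen would make that atom a good acceptor for its hydrogen. The barrier was expected to come down from very high to moderate. For the geometry, the forecaster pictured a new carbon-hydrogen contact that would still be long. The ring bond to nitrogen should be stretched clearly, the forecaster argued, but should stay short of product separation. The forecaster judged that the heat set free and the advanced motion of the heavy atoms would balance, and that the transition state would be central.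

Now read the structures yourself. The whole change is `C[N:3]1C[C:1]1(N)[CH:7]=[CH2:2].[H][H]>>C[NH:3]C/[C:1](N)=[CH:7]/[CH3:2]`. To fix the names, partner A is `[H][H]`, which bears Ha and Hb, and partner B is `[CH2:2]=[CH:7][C:1]1(N)C[N:3]1C`, which bears C1, C2, N3 and C7. C2-Hb forms and N3-Ha forms, while Ha-Hb breaks and N3-C1 breaks. The reacting atoms form a ring of six atoms at the saddle point.

Where do these atoms stand there? Take the carbon end of the hydrogen molecule. The optimised saddle point has C2-Hb at 1.92 Å at the transition state. The forecast of 1.52 Å for C2-Hb is 0.40 Å shorter than the calculated value. What about the ring bond? It starts with N3-C1 at 1.48 Å at the reactant end of the path, and the saddle point shows N3-C1 at 2.20 Å at the transition state. On this distance, the forecast of 1.98 Å for N3-C1 is 0.22 Å shorter than the calculated value. The other two distances there are N3-Ha at 1.41 Å and Ha-Hb at 0.98 Å.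

How far has each bond come? A word on terms: by bond order is meant the Wiberg bond order in the IAO basis, by charge the IAO charge, at B3LYP-D3(BJ)/def2-SVP. In the calculation, N3-C1 stands at 79% of its change in bond order at the transition state, and C2-Hb stands at 26% of its change in bond order. In the middle, N3-Ha stands at 44% of its change in bond order, and Ha-Hb stands at 46% of its change in bond order. You can also ask for the mean: on average the four forming and breaking bonds stand at 49% of their change in bond order. As to the place of the saddle point between the two ends, the blind forecast that the transition state would be central holds: the transition state is central.

That leaves the height. You need a convention: what follows is electronic energy at ωB97M-V/def2-TZVP on geometries from B3LYP-D3(BJ)/def2-SVP in the gas phase wherever nothing else is named, with each barrier counted from the separated molecules. How high is the climb? The geometry's own method yields a barrier in electronic energy above the separated molecules at B3LYP-D3(BJ)/def2-SVP in the gas phase that comes to 40.1 kcal/mol. A second functional returns a barrier in electronic energy above the separated molecules at M06-2X/def2-TZVP//B3LYP-D3(BJ)/def2-SVP in the gas phase that comes to 54.4 kcal/mol. The third comes out with a barrier in electronic energy above the separated molecules at ωB97M-V/def2-TZVP//B3LYP-D3(BJ)/def2-SVP in the gas phase that comes to 51.7 kcal/mol. The blind forecast of 29.0 kcal/mol for the barrier in electronic energy above the separated molecules at ωB97M-V/def2-TZVP//B3LYP-D3(BJ)/def2-SVP in the gas phase lies 22.7 kcal/mol under the calculated value.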